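`C[C:7](C)=[S+:1][O-:3].C[C:5]#[C:9]c1cccc(C#N)c1`

The bonds to be made are C7-C9 and O3-C5, and the bonds to be reduced in order are C7-S1 and C9-C5, in the labelled reaction `C[C:7](C)=[S+:1][O-:3].C[C:5]#[C:9]c1cccc(C#N)c1>>C[C:7]1(C)[S:1][O:3][C:5](C)=[C:9]1c1cccc(C#N)c1`. The step drawn here, read from left to right, is a 1,3-dipolar cycloaddition of a sulfine (a thiocarbonyl oxide) to an alkyne. The sulfine `C[C:7](C)=[S+:1][O-:3]` has a central carbon, C7, that bears two methyl groups and is double-bonded to S1. S1 carries a formal positive charge and a single bond to O3, and O3 carries a formal negative charge, so the molecule as drawn is neutral overall, with its two charges on adjacent atoms. The alkyne `C[C:5]#[C:9]c1cccc(C#N)c1` is unsymmetrical: its triple bond C9-C5 has a methyl group on C5 and an aromatic ring on C9. That benzene ring holds a cyano group in the meta position relative to C9, and neither the ring nor the cyano group appears among the bonds that change. The sulfine offers C7 and O3 for the new bonds, with S1 between them, and the alkyne offers C9 and C5. C7-C9 forms at the carbon end of the sulfine, and O3-C5 forms at its oxygen end. C7-S1 drops to a single bond, and C9-C5 becomes a double bond. S1-O3 is drawn as a single bond on both sides of the arrow. The product `C[C:7]1(C)[S:1][O:3][C:5](C)=[C:9]1c1cccc(C#N)c1` is uncharged as drawn and holds a new ring through C7, S1, O3, C5 and C9; C7 now bears four single bonds, and the ring's double bond joins C5, with its methyl group, to C9, with its aromatic ring. Counted from the separated molecules; in this class two molecules meet at the saddle point; all at B3LYP-D3(BJ)/def2-SVP in the gas phase, the geometries and harmonic frequencies too. Zero-point energy is what a molecule's vibrations keep at absolute zero; a barrier takes in its change from starting point to saddle point. The barrier goes from 12.2 kcal/mol in electronic energy to 13.2 kcal/mol with zero-point energy: by +1.0 kcal/mol. 615 reactions of the class are counted: their median correction is +1.0 kcal/mol, and four of five run from +0.7 kcal/mol to +1.3 kcal/mol. A margin of 0.3 kcal/mol around the electronic barrier plus 1.0 kcal/mol took in at least four in five of these reactions: keep it for a further reaction. Here: 13.2 kcal/mol by the sum, 13.2 kcal/mol by the calculation: 0.0 kcal/mol apart, inside the margin. A basis as small as def2-SVP describes oxidised sulfur poorly. On the same geometries the more reliable ωB97M-V/def2-TZVP gives this step an electronic barrier of 22.6 kcal/mol.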